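Problem. An amidine and a nitrile are combined: `C/N=[C:8](\C)[N:2](C)C.C[C:7]#[N:6]>>C/N=[C:8](C)/[N:6]=[C:7](/C)[N:2](C)C`. How high is the barrier of this step, and what is its reaction energy? What follows is electronic energy at B3LYP-D3/TZVP in the gas phase wherever nothing else is named, with each barrier counted from the separate reactants, each as the data set optimised it on its own. Bond orders and charges are ours, at B3LYP-D3(BJ)/def2-SVP on the geometries of the RGD1 data set; the energies are that set's own, at B3LYP-D3/TZVP; the set assigned the saddle point to this reaction with a trained classifier, and it reports no path followed from it at a DFT level.

Solution. Read the structures as drawn. In the reactant `C/N=[C:8](\C)[N:2](C)C`, C8 is the middle carbon of the amidine. It carries a methyl group, a double bond to the methylimino nitrogen, and a single bond to N2, the nitrogen of the dimethylamino group. The partner `C[C:7]#[N:6]` is a nitrile, with C7 triply bonded to N6. In the product `C/N=[C:8](C)/[N:6]=[C:7](/C)[N:2](C)C`, the dimethylamino nitrogen N2 sits on C7, and N6 sits on C8. The nitrile unit now stands between the two atoms that were bonded in the amidine.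

That gives the list of changes. N2-C7 forms. C8-N6 forms. N2-C8 breaks. The C7-N6 bond, triple in the nitrile, is drawn double in the product. The four atoms N2, C7, N6 and C8 make up a ring of four at the saddle point.

What does that ring look like? The bond orders are of Wiberg's kind, in the IAO basis and the charges are IAO charges, at B3LYP-D3(BJ)/def2-SVP on the data set's geometries. The calculation gives lengths of 1.52 Å for N2-C7 and 1.89 Å for C8-N6 and 1.71 Å for N2-C8 at the transition state. For the nitrile bond it gives a C7-N6 bond order of 2.04.

Which of the two new bonds has come further? On this point, N2-C7 is further along than C8-N6 at the transition state, because the bond order of N2-C7 at the transition state, 0.83, is larger than that of C8-N6, 0.47. In shares of the change, N2-C7 has made 73% of its change in bond order at the transition state, and C8-N6 has made 42% of its change in bond order.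

How does the breaking bond compare with the new bond at the same carbon? Both involve C8. Here N2-C8 has made 43% of its change in bond order, and N2-C8 and C8-N6 are about equally far along at the transition state.

How evenly are the changes spread over the ring, and where does the saddle point stand between the two sides? The calculation gives a synchronicity of 0.81 at the transition state. Over the whole set, on average the three forming and breaking bonds stand at 52% of their change in bond order at the transition state, and this is a central transition state.

Where does the charge sit in the ring? On the nitrile atoms the calculation puts 0.19 e on C7 at the transition state and -0.41 e on N6. On the amidine atoms it puts 0.30 e on C8 and -0.05 e on N2.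

Now the energies. How high is the climb to a four-membered ring in which one single bond is given up while two others are made? The calculation gives a barrier in electronic energy at B3LYP-D3/TZVP in the gas phase (above the separate reactants, each as the data set optimised it on its own) that comes to 56.4 kcal/mol. What is the balance between the two sides? One carbon-nitrogen single bond is traded for two, at the price of one bond of the triple bond, and the calculation gives a -3.9 kcal/mol reaction energy in electronic energy at B3LYP-D3/TZVP in the gas phase (between the molecules of the two sides, each as the data set optimised it on its own). And the way back, with the nitrile expelled again from the product? For that the calculation gives a reverse barrier of 60.3 kcal/mol in electronic energy at B3LYP-D3/TZVP in the gas phase (above the product as the data set optimised it on its own).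

The answer: a barrier of 56.4 kcal/mol in electronic energy at B3LYP-D3/TZVP in the gas phase (above the separate reactants, each as the data set optimised it on its own); a reaction energy of -3.9 kcal/mol in electronic energy at B3LYP-D3/TZVP in the gas phase (between the molecules of the two sides, each as the data set optimised it on its own).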